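The forecaster could see the two drawn structures, the list of bonds that change, the level of theory and the medium; it could see no energy, no length and no bond order. The reactant is `C=C([CH:7]=[CH2:1])[C:2](N)([OH:3])[OH:9]` and the product is `C=C([CH:7]([OH:3])[CH3:1])[C:2](N)=[O:9]`. C2 carries an amino group and two hydroxyl groups, and it hangs on a carbon that also holds the vinyl group made of C7 and C1. Between the two drawings C1-H9 forms and C7-O3 forms, while O9-H9 breaks and C2-O3 breaks. C2-O9 rises to a double bond, and C7-C1 drops to a single bond. The reacting atoms make a ring of six at the saddle point, and the product side is a single molecule.

The forecaster reasoned that handing H9 over through a ring of this size would be comfortable on its own. It thought the shift of the hydroxyl oxygen from C2 to C7 would be the tight and costly part. The forecaster argued that both events would have to be advanced at once, so it expected a price above that of a plain hydrogen shift. It held that the amino group would help by feeding the growing carbonyl as O3 leaves, and that C1 could take the proton while C7 turns positive, so the step should stay reachable. The forecaster judged that two reorganisations packed into one step would give a central transition state, and it pictured H9 roughly equally shared between O9 and C1.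

Now the geometry. The saddle point shows C1-H9 at 1.62 Å and C7-O3 at 1.96 Å and O9-H9 at 1.11 Å and C2-O3 at 2.23 Å at the transition state. For what follows, by bond order is meant the Wiberg bond order in the IAO basis, by charge the IAO charge, at B3LYP-D3(BJ)/def2-SVP on the data set's geometries. On how far the two breaking bonds have come: C2-O3 stands at 80% of its change in bond order at the transition state, and O9-H9 stands at 36% of its change in bond order. For the two forming bonds, C7-O3 stands at 45% of its change in bond order, and C1-H9 stands at 29% of its change in bond order. By both length and bond order, H9 stays more on O9 than in the forecaster's picture of roughly equal sharing. Over the whole set, the four forming and breaking bonds have made 47% of their change in bond order on average. The calculation also gives a synchronicity of 0.77 at the transition state. At the departing oxygen and its old partner the calculation puts -0.72 e on O3 at the transition state and 0.47 e on C2.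

Then the energies, and the convention comes with them: barriers are counted from the reactant as the data set optimised it on its own; unless something else is named they are given in electronic energy, in the gas phase, at B3LYP-D3/TZVP. The energies are the RGD1 data set's own, at B3LYP-D3/TZVP; the set assigned the saddle point to this reaction with a trained classifier and reports no path followed from it at a DFT level; bond orders and charges are ours, at B3LYP-D3(BJ)/def2-SVP on the data set's geometries. The calculation gives a barrier of 54.7 kcal/mol in electronic energy at B3LYP-D3/TZVP in the gas phase (above the reactant as the data set optimised it on its own). For the balance between the two sides it gives a reaction energy of -25.4 kcal/mol in electronic energy at B3LYP-D3/TZVP in the gas phase (between the molecules of the two sides, each as the data set optimised it on its own). The way back has a reverse barrier of 80.1 kcal/mol in electronic energy at B3LYP-D3/TZVP in the gas phase (above the product as the data set optimised it on its own).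

That leaves the guesses, one by one. On the height of the climb: the blind forecast of 42.0 kcal/mol for the barrier in electronic energy at B3LYP-D3/TZVP in the gas phase (above the reactant as the data set optimised it on its own) came out 12.7 kcal/mol too low. On the look of the saddle point: the blind forecast that the transition state would be central holds: the saddle point is central. On the new bond to carbon: the blind forecast of 1.45 Å for C1-H9 at the transition state came out 0.17 Å too short. On the bond that H9 gives up: the forecast of 1.25 Å for O9-H9 came out 0.14 Å too long, which counts as a hit.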